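The coumarin lactone and its fluorophenyl group stay the same on both sides of this step, in which an acetyl coumarin meets a ruthenium cymene catalyst: `C[C:2](c1cc2ccc(-c3ccc(F)cc3)cc2oc1=O)=[O:4].[RuH:1]<-1<-2<-3<-4<-5<-6(<-[c]7([cH]5[cH]1[c]4([cH]3[cH]27)C(C)C)C)[N](S(=O)(=O)C)CC[NH2:6]6>>C[C@H:2](c1cc2ccc(-c3ccc(F)cc3)cc2oc1=O)[OH:4].[Ru:1]1<-2<-3<-4<-5<-6([NH:6]CC[N]1S(=O)(=O)C)<-[cH]1[c]6(C(C)C)[cH]5[cH]4[c]2(C)[cH]13`. The drawing shows a transfer of two hydrogens, one from ruthenium and one from nitrogen, to a carbonyl group. The ligands on Ru1 at the start include cymene and a mesylated ethylenediamine. Ru1 holds the hydride H1 and both nitrogens of the diamine, N6 holds the proton H6, and the ketone C2-O4 carries a methyl group on C2 beside the coumarin ring. This is one step of the cycle, from a complex taken as already formed. In the drawing C2-H1 and O4-H6 form while Ru1-H1 and N6-H6 break. Both energies and geometries were taken from the neural network potential OrbMol v2. At the start and at the end the two molecules lie together as one complex. The aromatic ring on C2 faces the ring ligand of Ru1, and the opposite arrangement was not computed.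

The forecaster had the structures, the type of step, the method and a remark on the start, but no number. The forecaster judged C2 strongly electrophilic, with the electron-poor lactone ring and its ester carbonyl pulling density away, and it reasoned that hydride delivery would come easily. It held that the electron-rich arene and the amido donor left the metal well placed to give up H1, while it noted that the mesyl group weakened that nitrogen as a donor and made the N6-H6 proton more acidic. It reasoned that this acidity strengthened the hydrogen bond from N6-H6 to O4, already present in the first minimum, which pre-organised the pair and further activated the carbonyl. It expected a stabilising contact between the electron-poor ring and the carbon-hydrogen bonds of the arene, partly offset by some crowding from the isopropyl and methyl groups. It expected a concerted but asynchronous step, with the hydride moving first and the proton lagging. It reasoned that a barrier counted from a bound minimum carried little entropy or association cost, and it placed that barrier low. It judged that an activated ketone and a low barrier implied an early saddle point, with C2-H1 still long and Ru1-H1 stretched only a little.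

Here is what the calculation gave. The hydride still bridges metal and carbon at the saddle point, nearer to carbon, while the proton is on the move. C2-H1 reads 1.23 Å at the saddle point, and the guess for C2-H1 at the saddle, 1.68 Å, proved 0.45 Å too long. Ru1-H1 reads 1.95 Å in the transition state, and the guess for Ru1-H1 in the transition state, 1.70 Å, was 0.25 Å too short. N6-H6 is 1.12 Å at the saddle, and O4-H6 measures 1.41 Å in the transition structure. At the saddle point the angle Ru1-H1-C2 comes to 152°, and the angle N6-H6-O4 is 165° at the saddle. O4-C2 is 1.32 Å at the saddle. No bond lengths are given for the start and the end, as too few were checked. A stop on the way, at an ion pair in which only the hydride has moved, is not ruled out by this method, and it would mean a second saddle point.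

OrbMol v2 approximates ωB97M-V/def2-TZVPD; a small network taught at that level on similar steps corrected its electronic energies. The electronic energies contain no zero-point energy, while a hydrogen moves in this step. Barriers count from the first minimum, as gas-phase electronic energy. This step carries a 14.0 kcal/mol barrier. A single arrangement and conformer of the partners was followed, and a lower one may exist. The forecast of 7.0 kcal/mol for the barrier ended up 7.0 kcal/mol too low. The end minus the start is 0.3 kcal/mol, too little to call one the lower.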